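`CCC(=O)/[CH:7]=[CH:5]/[O:2][CH2:3][CH:4]=[CH2:8]`

A new bond C7-C8 forms between the end carbon of the vinyl part and the end carbon of the allyl part, and O2-C3 breaks in the same step. Also in that step, C5-O2 rises to a double bond, C3-C4 rises to a double bond, C7-C5 drops to a single bond and C4-C8 drops to a single bond. The reactant is the open-chain ether `CCC(=O)/[CH:7]=[CH:5]/[O:2][CH2:3][CH:4]=[CH2:8]`. Its reacting atoms lie in one unbranched chain that runs from C7 through C5, O2, C3 and C4 to C8. C7 and C5 are the two carbons of the vinyl part, each with one hydrogen, and C5 carries the ether oxygen O2. O2 links this vinyl part to the allyl part, in which C3 is a methylene carbon, C4 a methine carbon and C8 the methylene end of the terminal double bond. The allyl part has no further substituent. The one substituent on the reacting chain is a propanoyl group on C7: its ketone carbonyl carbon is bonded directly to C7, and an ethyl group sits on the far side of that carbonyl. As drawn, this group and O2 stand trans across the double bond of the vinyl part. At the transition state, the reacting atoms form a ring of six atoms. The product is the open-chain dicarbonyl compound `CCC(=O)[C@@H:7]([CH2:8][CH:4]=[CH2:3])[CH:5]=[O:2]`. Here O2 is the oxygen of an aldehyde group, and C5 is its carbon, still with its hydrogen. The propanoyl group stays on C7, so C7 carries the aldehyde group, the ketone group, one hydrogen and C8, and it is a stereocentre as drawn. The allyl group is now attached through C8: C8 is a methylene carbon, C4 a methine carbon, and C3 the methylene end of the terminal double bond.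

For this reaction's class there is a card, counted over 54 reactions that we computed ourselves; as drawn, each is a Claisen-type [3,3]-sigmatropic rearrangement of an allyl vinyl or allyl aryl ether, sulfide or amine, and each has a path that joins its two ends; all of them are computed here along the path that passes through a boat-shaped saddle point, start from a 1-substituted allyl vinyl ether, and vary in the (E) group on the end carbon of the vinyl part. The level is ωB97M-V/def2-TZVP//B3LYP-D3(BJ)/def2-SVP in the gas phase, the energies are electronic, and a barrier counts from the minimum at the reactant end of the path. Eight of ten barriers of the card lie between 34.3 kcal/mol and 37.4 kcal/mol; the median is 36.1 kcal/mol. The card's test on itself: each member is left out in turn and given the median of the others; the mean absolute error is 0.9 kcal/mol, and 94% of the estimates lie within two kcal/mol. This reaction's own estimate, made without it, is 36.0 kcal/mol. The barrier from the calculation itself is 37.8 kcal/mol. Among the card's barriers this one lies over the upper end of the span that holds eight of ten. The estimate missed by 1.8 kcal/mol, too low; that is larger than the card's mean error of 0.9 kcal/mol. At the saddle point, C7-C8 measures 2.41 Å to 2.51 Å in eight of ten of the card's reactions, 2.45 Å by the card's estimate and 2.41 Å in the calculation; O2-C3 measures 1.98 Å to 2.04 Å in eight of ten of the card's reactions, 2.01 Å by the card's estimate and 2.01 Å in the calculation. Judged by how far the bond changes have come, the transition state is central.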